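What does this reaction cost, and how does it run: `C/[C:9](N)=[C:2](O)\[C:8](N)=[CH:1]/C>>C[C:9]1(N)[C:2](O)=[C:8](N)[CH:1]1C`?

Let us begin with what the forecaster could see, and what not. It had the two structures, the list of changing bonds and the question in front of it, and it had no number from the calculation. So let us read the drawing as it did. The open chain has double bonds at C2-C9 and C8-C1, linked through C2-C8. C9 bears an amino group and a methyl group, C2 a hydroxyl group, C8 an amino group, and C1 a methyl group. In the drawn product, C9-C1 forms and closes a ring of four carbons. C2-C9 and C8-C1 each drop to a single bond, and C2-C8 rises to a double bond. C9 keeps its amino and methyl groups and C1 keeps its methyl group, both now as ring carbons.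

The forecaster reasoned that the closure would be costly because two pi bonds would be traded for one pi bond and a new sigma bond in a four-membered ring. It reasoned that the amino groups on C9 and C8 and the hydroxyl group on C2 would feed lone pairs into the twisted, partly bonded transition state. It expected the barrier to fall below that of the unsubstituted parent, but it thought the ring and the lost conjugation would still have to be paid for. The forecaster guessed one value for the barrier on this balance. It expected the distance between C9 and C1 at the transition state to lie between the sigma bond of the product and the separation in the open chain. The forecaster reasoned that an uphill closure should give a late transition state resembling the product.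

Now to the calculation. What follows is electronic energy at ωB97M-V/def2-TZVP on geometries from B3LYP-D3(BJ)/def2-SVP in the gas phase wherever nothing else is named, with each barrier counted from the minimum at the reactant end of the path. The climb comes first. Keeping the structures of the saddle point and of the minima on both sides as B3LYP-D3(BJ)/def2-SVP gave them, the barrier in electronic energy above the minimum at the reactant end of the path in the gas phase is 39.3 kcal/mol at B3LYP-D3(BJ)/def2-SVP, 42.7 kcal/mol at M06-2X/def2-TZVP and 40.8 kcal/mol at ωB97M-V/def2-TZVP. The blind forecast of 40.0 kcal/mol for the barrier in electronic energy above the minimum at the reactant end of the path at ωB97M-V/def2-TZVP//B3LYP-D3(BJ)/def2-SVP in the gas phase lies 0.8 kcal/mol under the calculated value and counts as a hit. The energy account of the whole step closes with a reaction energy of 11.3 kcal/mol in electronic energy between the minima at the two ends of the path at ωB97M-V/def2-TZVP//B3LYP-D3(BJ)/def2-SVP in the gas phase.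

Next comes the new bond, for which the optimised structures have C9-C1 at 1.59 Å at the product end of the path and C9-C1 at 2.23 Å at the transition state. The forecast of 2.15 Å for C9-C1 is 0.08 Å shorter than the calculated value and counts as a hit.

To see how far each bond has come, one convention is needed: the charges are IAO charges and the bond orders are of Wiberg's kind, in the IAO basis, at B3LYP-D3(BJ)/def2-SVP. The link being made shows C9-C1 with a bond order of 0.44 at the transition state. C9-C1 has made 45% of its change in bond order. The three bonds of the old chain carry C2-C9 with a bond order of 1.17, C2-C8 with a bond order of 1.48 and C8-C1 with a bond order of 1.23. For one of the carbons being joined, the calculation has 0.08 e on C9 at the reactant end of the path and 0.14 e on C9 at the transition state. Across from it stand -0.21 e on C1 at the reactant end of the path and -0.22 e on C1 at the transition state. Along the path the bonds change in one stage. On position along the path, the blind forecast that the transition state would be late does not hold: the saddle point is central.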